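Student: What has to happen, bond by bond, in this step: `CC(=O)[C:7]1([N+:2](=[O:1])[O-:8])CCCC[CH2:3]1>>CC(=O)[C:7]1=[CH:3]CCCC1.[N:2](=[O:1])[OH:8]`?

Tutor: Start with the bonds. H3-O8 forms, while H3-C3 and C7-N2 break. The step drawn here, read from left to right, is a five-centre loss of nitrous acid from a nitroalkane.

Now look at the neighbourhood of those bonds. The reactant is a six-membered carbon ring. C7 is a ring atom that carries both the acetyl group and the nitro group, and N2 is the nitrogen of that nitro group. C3 is the ring neighbour of C7 and carries H3. O8 is an oxygen on N2, so H3 has to travel from C3 to an oxygen of the very group that leaves C7. C3-C7 rises to a double bond, and the acetyl group stays on C7 throughout the drawing.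

That leaves several open questions. Does all of this happen in a single passage, or is there an intermediate on the way? How far has each bond come at the saddle point? And what does the passage cost?

Take the geometry of the saddle point. The optimised structure has 1.33 Å for H3-O8 and 1.31 Å for H3-C3 and 2.31 Å for C7-N2 at the transition state. The two breaking bonds start from an H3-C3 distance of 1.10 Å at the reactant end of the path and a C7-N2 distance of 1.54 Å. How do H3 and N2 lie across C3-C7? The saddle point has an angle H3-C3-C7-N2 of -1° at the transition state.

To say how far each bond has come, we need a scale: bond orders are Wiberg bond orders in the IAO basis and charges are IAO charges, at B3LYP-D3(BJ)/def2-SVP. Which breaking bond has gone further? The bond order of C7-N2 at the transition state, 0.17, is smaller than that of H3-C3, 0.45. The new bond stands at H3-O8 with a bond order of 0.37 at the transition state. C7-N2 stands at 80% of its change in bond order. At the transition state, C7-N2 is further along than H3-O8, and at the transition state, H3-C3 is less advanced than C7-N2. What about the hydrogen in transit? Along the path H3-C3 and H3-O8 change together. Within the nitro group, the saddle point has N2-O8 with a bond order of 1.36 at the transition state and N2-O1 with a bond order of 1.67.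

Where does that place the saddle point between the two ends? The three forming and breaking bonds have made 60% of their change in bond order on average. This is a late transition state. And our question about an intermediate? Along the path the bonds change in one stage.

What happens to the charge on the travelling hydrogen and on the nitrogen? H3 has a charge of 0.14 e on H3 at the reactant end of the path and a charge of 0.28 e on H3 at the transition state. N2 has a charge of 0.54 e on N2 at the reactant end of the path and a charge of 0.28 e on N2 at the transition state.

Now the cost. The setting, unless another is named: electronic energy, ωB97M-V/def2-TZVP//B3LYP-D3(BJ)/def2-SVP, the gas phase, with a barrier measured from the reactant at its lowest located minimum. The calculation gives a 46.5 kcal/mol barrier in electronic energy above the reactant at its lowest located minimum at ωB97M-V/def2-TZVP//B3LYP-D3(BJ)/def2-SVP in the gas phase. How does that compare across methods? The barrier in electronic energy above the reactant at its lowest located minimum in the gas phase, always with the saddle point and the minima on both sides as optimised at B3LYP-D3(BJ)/def2-SVP, comes to 41.9 kcal/mol at B3LYP-D3(BJ)/def2-SVP, 43.6 kcal/mol at B3LYP-D3(BJ)/6-31G(d), 45.9 kcal/mol at ωB97X-D/6-311+G(d,p), 45.8 kcal/mol at ωB97X-D/def2-TZVP and 46.5 kcal/mol at ωB97M-V/def2-TZVP. What does a continuum of acetonitrile do? Going from the gas phase to the SMD (solvation model based on density) continuum model of acetonitrile at B3LYP-D3(BJ)/def2-SVP, in electronic energy, moves the barrier, counted from the reactant at its lowest located minimum, by 0.7 kcal/mol: the two values count as about the same.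

And where does the step end? The calculation puts its end at a reaction energy of 16.7 kcal/mol in electronic energy between the separate, relaxed molecules of the two sides at ωB97M-V/def2-TZVP//B3LYP-D3(BJ)/def2-SVP in the gas phase.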